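Start with the ring in which the bonds change, and read it off the reaction as drawn: `COC(=O)[C:4](S(C)(=O)=O)=[N+:2]=[N-:8].CC(=O)[C:6]#[CH:5]>>COC(=O)[C@:4]1(S(C)(=O)=O)[N:2]=[N:8][CH:5]=[C:6]1C(C)=O`. At the saddle point the reacting atoms form a ring of five: C4, N2, N8, C5 and C6. Where do these atoms come from? On the left stands the diazo compound `COC(=O)[C:4](=[N+:2]=[N-:8])S(C)(=O)=O`, which supplies a chain of three atoms. C4 is doubly bonded to N2, and N2 is doubly bonded to N8, with a formal plus charge on N2 and a formal minus charge on N8. Beside it stands the alkyne `[CH:5]#[C:6]C(C)=O`, which supplies C6 and C5, joined by a triple bond. On the right stands the product `COC(=O)[C@]1(S(C)(=O)=O)N=NC=C1C(C)=O`.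

The step drawn here, read from left to right, is a 1,3-dipolar cycloaddition of a diazo compound to an alkyne.

Which atoms meet? C4 of the diazo compound bonds to C6 of the alkyne, so C4-C6 forms. N8 bonds to C5, so N8-C5 forms, and that closes the ring. As drawn, two bonds form and none breaks. What becomes of the bonds that were already there? C4-N2 drops to a single bond. C6-C5, a triple bond on the left, drops to a double bond on the right. N2 and N8 are drawn with a double bond between them on both sides, and the formal charges on these two atoms are gone in the product.

Now look at what the reacting atoms carry. C4 bears two groups, a methyl ester attached through its carbonyl carbon and a methylsulfonyl group attached through sulfur. Both stay on C4 throughout. In the product C4 has four bonds to four different neighbours: the ester carbon, the sulfur, N2 and C6. It carries no hydrogen on either side. C6 bears an acetyl group, attached through its carbonyl carbon, so a carbonyl group sits next to C6 as well. C5 is the alkyne's terminal carbon and bears one hydrogen, which it keeps in the product. N2 and N8 bear no group at all.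

So how far have the two new bonds come when the system reaches the saddle point, and how does this step stand among its like?

How far a bond has come means the share that it has made of its change in Wiberg bond order between the path's two ends; energies are electronic, at B3LYP-D3(BJ)/def2-SVP, in the gas phase, counted from the complex of the two partners. The barrier comes to 22.1 kcal/mol, the reaction energy to -38.7 kcal/mol. At the saddle point C4-C6 measures 2.24 Å (bond order 0.30) and N8-C5 measures 2.16 Å (bond order 0.33). At the saddle point the two forming bonds have come 29% of their way on the mean; its class, 233 steps computed alike, has a median of 27%, with eight of ten from 23% to 30%: this step lies at the upper edge of that span, within a point of its end. Of these steps the half with a reaction energy of -44.0 kcal/mol or under has its saddle points at a median of 25%, the other half at 28%: in this class the bonds have come less far at the saddle points of the more downhill steps; this step is of the less downhill half. Its class beside two others computed alike, in the order of their median reaction energies; each gives that median and the median of how far the bonds have come at the saddle points: this step's own class, 233 steps: -44.0 kcal/mol, 27%; 94 steps of the kind a six-electron ring closure of a dienylketene to a cyclohexa-2,4-dienone: -28.2 kcal/mol, 28%; 49 steps of the kind a loss of carbon monoxide from a pyrrole-2,3-dione to an imidoylketene: +39.7 kcal/mol, 75%. A next step of this step's class has 4 points to allow for around the class's median: eight of ten or more of its steps keep within that; less far the more downhill that next step is. At the more reliable ωB97M-V/def2-TZVP the median reaction energy for the loss of carbon monoxide from a pyrrole-2,3-dione to an imidoylketene would be about +31 kcal/mol in place of +39.7 kcal/mol.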